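`Cl[C:3]#[N+:1][O-:5].CC[C:4](C(C)(C)C)=[S:2]`

The bonds of this reaction change in a ring of five atoms, C3, N1, O5, C4 and S2, which two separate molecules bring together: `Cl[C:3]#[N+:1][O-:5].CC[C:4](C(C)(C)C)=[S:2]>>CC[C@:4]1(C(C)(C)C)[O:5][N:1]=[C:3](Cl)[S:2]1`. One partner is a nitrile oxide that supplies three atoms of this ring. Its C3 carries a chlorine atom and is joined by a triple bond to N1, which bears the positive formal charge, and N1 is joined by a single bond to O5, which bears the negative one. The other partner is a thioketone that supplies C4 and S2, joined by a double bond. On C4 sit an ethyl group and a tert-butyl group, and S2 carries no substituent. Two bonds form: the sulfur S2 bonds to C3 in the new bond C3-S2, and the oxygen O5 bonds to C4 in the new bond O5-C4. S2-C4 drops to a single bond, and C3-N1 goes from the triple bond to a double bond. N1 and O5 end up neutral. The product has a new ring of five atoms, and C4 is now a stereocentre bearing O5 and S2.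

34 reactions that we have computed ourselves make up a card (the numbers of one class's reactions, counted together) of this reaction's class: each is, as drawn, a 1,3-dipolar cycloaddition of a nitrile oxide to a thiocarbonyl group; they all pair a nitrile oxide with a thioaldehyde whose thioformyl group stands on a saturated carbon or an aromatic ring, or a thioketone; in all they have 11 to 21 non-hydrogen atoms. All energies here are electronic, at ωB97M-V/def2-TZVP//B3LYP-D3(BJ)/def2-SVP in the gas phase, and a barrier is measured from the separated molecules. Eight of ten barriers of the card lie between 1.7 kcal/mol and 5.5 kcal/mol; the median is 3.5 kcal/mol. For a member left out, the estimate by the others' median lies 1.2 kcal/mol from its calculated barrier on the mean; it comes within two kcal/mol for 79% of the members. Left out in its turn, this reaction is given 3.6 kcal/mol. This reaction's barrier from the calculation itself is 0.5 kcal/mol. Against the card's middle eight tenths this barrier lies under the span's lower end. The estimate stands 3.1 kcal/mol too high, which is larger than the 1.2 kcal/mol that the card errs by on the mean. At the saddle point, in eight of ten of the card's reactions C3-S2 measures between 2.35 Å and 2.49 Å; the card's estimate is 2.43 Å, the calculated length 2.53 Å; in eight of ten of the card's reactions O5-C4 measures between 2.34 Å and 2.57 Å; the card's estimate is 2.47 Å, the calculated length 2.50 Å.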